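`CS[C:7](=[S:1])[O:4][c:8]1ccccc1-c1cccc(C#N)c1>>CS[C:7]([S:1][c:8]1ccccc1-c1cccc(C#N)c1)=[O:4]`

`COc1cccc[c:8]1[O:4][C:7](SC)=[S:1]>>COc1cccc[c:8]1[S:1][C:7](SC)=[O:4]`

Taken from left to right as drawn, each of the two reactions is a 1,3 shift of an aryl group from oxygen to sulfur in O-aryl thiono compounds.

Both reactions share one reacting core. On the left-hand side, the benzene ring carbon C8 carries O4, O4 is joined to C7 by a single bond, and C7 holds S1 by a double bond and bears a methylsulfanyl group. On the right-hand side, C8 carries S1, S1 is joined to C7 by a single bond, and C7 holds O4 by a double bond. The C8-S1 bond is the new bond of the right-hand side, and C8-O4 is lost. O4-C7 rises to a double bond, and C7-S1 drops to a single bond. All of this applies to the 3-cyanophenyl member and the methoxy member alike.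

The one group that is changed stands on the ring carbon next to C8, on both sides of each reaction: ortho to O4 on the left-hand side and ortho to S1 on the right-hand side. In the 3-cyanophenyl member, this group is a second benzene ring, linked through one of its carbons to that neighbour of C8 by a carbon-carbon single bond. Its cyano group stands further off, meta to that link. In the methoxy member, the group is an oxygen atom attached to that neighbour of C8 and carrying a methyl group.

Reactants and products keep the structures optimised at B3LYP-D3(BJ)/def2-SVP, at whichever level their energy is computed; right-hand side less left-hand side, taken between the reactant and the product, each at its lowest located minimum: that is either member's reaction energy; reaction energies are ranked with their signs, the more negative being the lower, and not ranked at 1.0 kcal/mol or less apart; neither the kind of energy nor the medium changes: each number is an electronic reaction energy in the gas phase. The 3-cyanophenyl member has a reaction energy of -11.2 kcal/mol at M06-2X/def2-TZVP, the methoxy member one of -13.7 kcal/mol; the difference comes to 2.5 kcal/mol, and the lower value belongs to the methoxy member. The reaction energies at ωB97M-V/def2-TZVP are -13.0 kcal/mol (the 3-cyanophenyl member) and -15.3 kcal/mol (the methoxy member); the difference comes to 2.3 kcal/mol, and the lower value belongs to the methoxy member. The methoxy member's reaction energy less the 3-cyanophenyl member's equals the energy of an exchange on paper, in which the methoxy member's reaction runs forwards and the 3-cyanophenyl member's backwards. As the level changes, the 3-cyanophenyl member's reaction energy shifts by -1.8 kcal/mol, the methoxy member's by -1.6 kcal/mol; the difference between the two changes by 0.2 kcal/mol, from -2.5 kcal/mol to -2.3 kcal/mol. For 160 counted pairs from 145 reactions of the class, a reaction energy shifts by 1.3 kcal/mol in the median, a difference by 0.1 kcal/mol (sizes only); eight in ten differences change by 0.2 kcal/mol at most; of 52 pairs with a lower member at M06-2X/def2-TZVP, that member is still the lower at ωB97M-V/def2-TZVP in 50, the other one in none, and the call is too close in 2; this pair was itself counted for the class. If a pair is a new one of this class, no correction is applied: the difference at M06-2X/def2-TZVP is taken over at ωB97M-V/def2-TZVP, and eight times out of ten that misses by 0.2 kcal/mol or less; of the 52 ranked pairs the ranking survives in 50; for a single reaction energy the median shift is 1.3 kcal/mol: at least twice a difference's 0.1 kcal/mol; agreement between the two settings is counted; the accuracy of either level is a separate matter. Carried over unchanged, this pair's difference would be off by 0.2 kcal/mol, within the 0.2 kcal/mol allowed; at M06-2X/def2-TZVP as at ωB97M-V/def2-TZVP, the lower reaction energy belongs to the methoxy member.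

How often such an estimate holds was counted on some computed cases of the class; for further cases it may hold less often.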